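Begin with the ring of five atoms in which the bonds change, and read them off the reaction as drawn: `C1C[N+:9]([O-:4])=[CH:7]C1.C[C:5](C)=[CH:2]OC(F)(F)F>>C[C:5]1(C)[C@H:7]2CCC[N:9]2[O:4][C@H:2]1OC(F)(F)F`. Which atoms are they? O4, N9 and C7 belong to `[O-:4][N+:9]1=[CH:7]CCC1`, where C7 is doubly bonded to N9 and N9 carries O4. C2 and C5 are the two alkene carbons of `C[C:5](C)=[CH:2]OC(F)(F)F`: C2 bears the trifluoromethoxy group, and C5 bears two methyl groups. The step drawn here, read from left to right, is a 1,3-dipolar cycloaddition of a nitrone to an alkene.

What has to change? C7-C5 forms and O4-C2 forms: those are the two new bonds, and they close the ring. In the same step, C7-N9 drops to a single bond and C5-C2 drops to a single bond. The saddle point of this path has the endo shape, with the trifluoromethoxy group as the reference group.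

Now you can put the open questions. How high is the barrier? From where do you count it? And what becomes of the number when the geometries stay and the level changes?

The setting, unless another is named: electronic energy, ωB97M-V/def2-TZVP//B3LYP-D3(BJ)/def2-SVP, the gas phase, with a barrier measured from the separated molecules. The calculation gives a barrier of 16.4 kcal/mol at ωB97M-V/def2-TZVP//B3LYP-D3(BJ)/def2-SVP in the gas phase, in electronic energy, above the separated molecules.

Where else can the count begin? The second answer is a barrier of 23.8 kcal/mol at ωB97M-V/def2-TZVP//B3LYP-D3(BJ)/def2-SVP in the gas phase, in electronic energy, above the complex of the two partners. Now go to the level on which the geometries were optimised, and compare the two zeros there. Counted from the complex of the two partners the barrier in electronic energy at B3LYP-D3(BJ)/def2-SVP in the gas phase is 10.7 kcal/mol higher than counted from the separated molecules. One caution: in a basis of this size each partner borrows the other's basis functions once the two are close, which lowers the complex and the transition state by a few kcal/mol against the separated molecules (basis-set superposition).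

Next, keep the geometries and change only the level. What does each level give? On the geometries optimised at B3LYP-D3(BJ)/def2-SVP, the saddle point's and those of the minima on both sides, the barrier in electronic energy above the separated molecules in the gas phase comes to 10.1 kcal/mol at B3LYP-D3(BJ)/def2-SVP, 17.5 kcal/mol at B3LYP-D3(BJ)/def2-TZVP, 9.4 kcal/mol at PBE0-D3(BJ)/def2-SVP, 16.5 kcal/mol at ωB97X-D/6-311+G(d,p) and 16.4 kcal/mol at ωB97M-V/def2-TZVP. You can also count each shift against the level of the geometries. Which way does the first one go? In electronic energy in the gas phase, the change from B3LYP-D3(BJ)/def2-SVP to B3LYP-D3(BJ)/def2-TZVP//B3LYP-D3(BJ)/def2-SVP raises the barrier, counted from the separated molecules, by 7.4 kcal/mol. And the second? In electronic energy in the gas phase, the change from B3LYP-D3(BJ)/def2-SVP to PBE0-D3(BJ)/def2-SVP//B3LYP-D3(BJ)/def2-SVP moves the barrier, counted from the separated molecules, by 0.7 kcal/mol: the two values count as about the same. And the third? In electronic energy in the gas phase, the change from B3LYP-D3(BJ)/def2-SVP to ωB97X-D/6-311+G(d,p)//B3LYP-D3(BJ)/def2-SVP raises the barrier, counted from the separated molecules, by 6.4 kcal/mol.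

Where does the step lead? The ring closes, and you arrive at `CC1(C)[C@H](OC(F)(F)F)ON2CCC[C@@H]21`. The calculation finds a -30.5 kcal/mol reaction energy at ωB97M-V/def2-TZVP//B3LYP-D3(BJ)/def2-SVP in the gas phase, in electronic energy, between the minima at the two ends of the path. It also shows a -22.5 kcal/mol reaction energy at B3LYP-D3(BJ)/def2-SVP in the gas phase, in electronic energy, between the minima at the two ends of the path.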